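`[Ni:1]([Br:5])([CH2:4][CH2:6]c1cc(C2/C(OC(=O)C=2)=C\c2ccc(OC)cc2)cc(Br)c1O)<-[C:2]1N(c2c(C)cc(C)cc2C)C=CN1c1c(cc(C)cc1C)C`

Start with what stays put on both sides. C6 carries the same aryl ring, with a hydroxyl on the ring carbon next to the attachment, a bromine on the ring carbon beside that hydroxyl, and, further round the ring, an unsaturated lactone ring bearing a methoxybenzylidene group. C2 also stays the same: it sits between the nitrogens of an imidazole ring, and each nitrogen bears a mesityl group. Here is the step.

`[Ni:1]([Br:5])([CH2:4][CH2:6]c1cc(C2/C(OC(=O)C=2)=C\c2ccc(OC)cc2)cc(Br)c1O)<-[C:2]1N(c2c(C)cc(C)cc2C)C=CN1c1c(cc(C)cc1C)C>>[NiH:1]<-1(<-[CH:6](=[CH2:4]1)c1c(c(Br)cc(c1)C1/C(=C\c2ccc(cc2)OC)OC(C=1)=O)O)([Br:5])<-[C:2]1N(C=CN1c1c(C)cc(C)cc1C)c1c(cc(C)cc1C)C`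

An arrow in the drawing marks a ligand atom that lends electrons to the metal, and arrows from neighbouring carbons stand together for one side-on hold. As drawn, the step is a beta-hydride elimination at nickel. In the starting form, C4 is a methylene carbon bonded to Ni1 and to C6, and C6 carries the aryl ring, H6 and a further hydrogen. In the product, C4 is a terminal methylene carbon, C6 keeps the aryl ring and its other hydrogen, and Ni1 carries the former H6 and Br5. Behind the geometries and energies stands OrbMol v2, which is a neural network potential.

What else sits on Ni1? The ligands on Ni1 at the start include a dimesityl imidazolylidene carbene and bromide. Which atoms change partners? In the drawing Ni1-H6 forms while C6-H6 breaks; C6 joins Ni1 as part of the bound alkene. Does the drawing hide anything about H6 at the start? It is not drawn, but at the start H6 and C6 are already held by Ni1, an agostic contact. How long is the bond that H6 has to leave? Before the step C6-H6 is 1.19 Å. And how far is C6 from the metal at that stage? Ni1-C6 is 2.15 Å before the step. What lies opposite what on the metal? On Ni1, C4 lies opposite C2 at the start and the former H6 opposite Br5 at the end; forms with the ligands rearranged were not examined. Which spin state are we on? All three points were computed with paired spins, as a singlet.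

Now follow the shape along the path. How far along is H6 at the top of the path? Ni1-H6 stands at 1.45 Å at the saddle, against 1.68 Å before the step and 1.44 Å after the step. The saddle-point length of C6-H6 is left out, as the method fixes it less well. What happens in the carbon chain? Before the step C4-C6 is 1.48 Å, at the saddle point 1.39 Å, after the step 1.36 Å. Before the step Ni1-C4 is 1.87 Å, at the saddle point 2.00 Å. And the atoms that stay on the metal throughout? Ni1-C2 comes to 1.92 Å at the transition state, against 1.98 Å before the step and 1.87 Å after the step. Ni1-Br5 reads 2.37 Å at the saddle point, against 2.31 Å before the step and 2.40 Å after the step.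

On to the energies. OrbMol v2 aims to copy ωB97M-V/def2-TZVPD, and a small network trained at this level on like steps corrected the electronic energies. Zero-point energy is left out of the electronic energies, and a hydrogen moves in this step. Counting starts at the starting form, in gas-phase electronic energy. The path passes through a saddle point 5.3 kcal/mol above the start. The barrier is that of a single starting conformer. Where does the step finish? The end lies 1.8 kcal/mol above the start. Only this one step of the cycle was calculated.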